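`CC[C:7](=O)[O:8]/[CH:6]=[N:3]/C(OC)OC`

The carbonyl carbon C7 of a propanoyl group sits on O8, O8 links C7 to C6, C6 carries one hydrogen and a double bond to N3, and N3 bears a dimethoxymethyl group: `CC[C:7](=O)[O:8]/[CH:6]=[N:3]/C(OC)OC>>CC[C:7](=O)[N:3](C(OC)OC)[CH:6]=[O:8]`. The step drawn here, read from left to right, is a Mumm rearrangement. As drawn, N3-C7 forms and O8-C7 breaks, while C6-O8 rises to a double bond and C6-N3 drops to a single bond.

The forecaster pictured a concerted transfer of the acyl group from O8 to N3 and judged the orbital alignment for that attack to be poor. The forecaster reasoned that the two alkoxy oxygens of the dimethoxymethyl group would make N3 less nucleophilic. The forecaster expected no help from a proton shuttle and concluded that the barrier would be pushed up. For the overall change, the forecaster reasoned that two carbonyl groups sharing the lone pair of N3 would stabilise the product more than the ester and imine arrangement would stabilise the reactant. It thought the carbon-oxygen double bond gained would be stronger than the carbon-nitrogen double bond lost. The step should therefore run downhill.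

Energies are given in electronic energy at ωB97M-V/def2-TZVP//B3LYP-D3(BJ)/def2-SVP in the gas phase and a barrier is counted from the reactant at its lowest located minimum, unless something else is named. The calculation assigns the step an 18.3 kcal/mol barrier above the reactant at its lowest located minimum, in electronic energy at ωB97M-V/def2-TZVP//B3LYP-D3(BJ)/def2-SVP in the gas phase. The blind forecast of 30.0 kcal/mol for the barrier in electronic energy above the reactant at its lowest located minimum at ωB97M-V/def2-TZVP//B3LYP-D3(BJ)/def2-SVP in the gas phase came out 11.7 kcal/mol too high.

The zero of the count can move: the same saddle point carries an 18.5 kcal/mol barrier above the minimum at the reactant end of the path, in electronic energy at ωB97M-V/def2-TZVP//B3LYP-D3(BJ)/def2-SVP in the gas phase. The method can change as well: one set of structures, the saddle point and the minima on both sides as optimised at B3LYP-D3(BJ)/def2-SVP, gives a barrier in electronic energy above the reactant at its lowest located minimum in the gas phase of 16.4 kcal/mol at B3LYP-D3(BJ)/def2-SVP, 21.6 kcal/mol at M06-2X/def2-TZVP, 17.0 kcal/mol at PBE0-D3(BJ)/def2-SVP, 16.4 kcal/mol at PBE0-D3(BJ)/def2-TZVP and 18.3 kcal/mol at ωB97M-V/def2-TZVP. Each of these values can also be read as a shift. Set against B3LYP-D3(BJ)/def2-SVP, M06-2X/def2-TZVP//B3LYP-D3(BJ)/def2-SVP raises the barrier, counted from the reactant at its lowest located minimum, by 5.2 kcal/mol; both barriers are in electronic energy in the gas phase. Next, set against B3LYP-D3(BJ)/def2-SVP, PBE0-D3(BJ)/def2-SVP//B3LYP-D3(BJ)/def2-SVP moves the barrier, counted from the reactant at its lowest located minimum, by 0.6 kcal/mol: the two values count as about the same; both barriers are in electronic energy in the gas phase. Finally, set against B3LYP-D3(BJ)/def2-SVP, PBE0-D3(BJ)/def2-TZVP//B3LYP-D3(BJ)/def2-SVP moves the barrier, counted from the reactant at its lowest located minimum, by 0.0 kcal/mol: the two values count as about the same; both barriers are in electronic energy in the gas phase.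

The step ends with a reaction energy that comes to -10.8 kcal/mol between the minima at the two ends of the path, in electronic energy at ωB97M-V/def2-TZVP//B3LYP-D3(BJ)/def2-SVP in the gas phase. It also shows a reaction energy that comes to -14.5 kcal/mol between the minima at the two ends of the path, in electronic energy at B3LYP-D3(BJ)/def2-SVP in the gas phase. Another count yields a reaction energy that comes to -17.8 kcal/mol between the reactant and the product, each at its lowest located minimum, in electronic energy at ωB97M-V/def2-TZVP//B3LYP-D3(BJ)/def2-SVP in the gas phase. The blind forecast of -15.0 kcal/mol for the reaction energy in electronic energy between the reactant and the product, each at its lowest located minimum at ωB97M-V/def2-TZVP//B3LYP-D3(BJ)/def2-SVP in the gas phase came out 2.8 kcal/mol too high.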